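A: Start with the reactant as drawn, `O[C:1]1=[CH:4][C:8](=[O:5])[CH2:7]O1`. It is a ring of five atoms. C1 carries a hydroxyl group and the ring oxygen, and it is double-bonded to C4. C4 is attached to the carbonyl carbon C8, which bears O5. The methylene carbon C7 sits between C8 and the ring oxygen.

B: And the product?

A: `O[C:1]1([CH:4]=[C:8]=[O:5])O[CH2:7]1`. C7 is still on the ring oxygen, and that oxygen is still on C1. C7-C1 forms, so a ring of three atoms closes: C1, the oxygen and C7. C7-C8 breaks, and C8 is left outside that ring with two neighbours, C4 and O5.

B: So the methylene carbon moves from C8 to C1. What about the chain between those two?

A: C1-C4 drops to a single bond. C8-C4 rises to a double bond. C8 then holds two double bonds as drawn, to C4 and to O5, while C1 keeps its hydroxyl group.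

B: Which atoms make up the ring at the saddle point?

A: The reacting atoms form a ring of four there: C7, C1, C4 and C8.

B: Then the open questions. How high is the climb for this shift of C7? How much does the number move when the functional and the basis set are changed? And where was the geometry found?

A: A convention comes ahead of any number: unless something else is named, an energy here is an electronic energy at B3LYP-D3(BJ)/def2-SVP in the gas phase, and a barrier is counted from the minimum at the reactant end of the path. All structures on the path were optimised there; the other levels are single points on them.

B: Go on with the geometry's own level, then.

A: For the climb the calculation gives a barrier of 76.5 kcal/mol in electronic energy above the minimum at the reactant end of the path at B3LYP-D3(BJ)/def2-SVP in the gas phase. Across the step it gives a reaction energy of 43.2 kcal/mol in electronic energy between the minima at the two ends of the path at B3LYP-D3(BJ)/def2-SVP in the gas phase.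

B: What if the dispersion term is left off that same functional?

A: Then the calculation gives a barrier of 76.4 kcal/mol in electronic energy above the minimum at the reactant end of the path at B3LYP/def2-SVP//B3LYP-D3(BJ)/def2-SVP in the gas phase. By its account, at B3LYP-D3(BJ)/def2-SVP, in electronic energy, the D3(BJ) dispersion term moves the barrier, counted from the minimum at the reactant end of the path, by 0.1 kcal/mol, which counts as about the same.

B: Now another functional, with the other basis set.

A: There the calculation gives a barrier of 76.0 kcal/mol in electronic energy above the minimum at the reactant end of the path at M06-2X/def2-TZVP//B3LYP-D3(BJ)/def2-SVP in the gas phase, along with a reaction energy of 38.1 kcal/mol in electronic energy between the minima at the two ends of the path at M06-2X/def2-TZVP//B3LYP-D3(BJ)/def2-SVP in the gas phase. Set against the starting level, going from B3LYP-D3(BJ)/def2-SVP to M06-2X/def2-TZVP//B3LYP-D3(BJ)/def2-SVP, in electronic energy in the gas phase, moves the barrier, counted from the minimum at the reactant end of the path, by 0.5 kcal/mol, which counts as about the same.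

B: And the remaining functional?

A: For it the calculation gives a barrier of 76.2 kcal/mol in electronic energy above the minimum at the reactant end of the path at ωB97M-V/def2-TZVP//B3LYP-D3(BJ)/def2-SVP in the gas phase, along with a reaction energy of 39.5 kcal/mol in electronic energy between the minima at the two ends of the path at ωB97M-V/def2-TZVP//B3LYP-D3(BJ)/def2-SVP in the gas phase. By the calculation, going from B3LYP-D3(BJ)/def2-SVP to ωB97M-V/def2-TZVP//B3LYP-D3(BJ)/def2-SVP, in electronic energy in the gas phase, moves the barrier, counted from the minimum at the reactant end of the path, by 0.3 kcal/mol, which counts as about the same.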